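What actually sits on the reacting atoms? The step as drawn is `COC(=O)[c:9]1[n:1][n:2][cH:11][n:4][n:7]1.C1CC1[C:6]#[CH:3]>>COC(=O)[C@@:9]12[N:1]=[N:2][C@@H:11]([N:4]=[N:7]1)[CH:3]=[C:6]2C1CC1`. In the six-membered ring, C9 carries the ester group and C11 carries a hydrogen, and each of these two carbons has nitrogen on both sides. In the other molecule, C6 carries the cyclopropyl group and C3 carries a hydrogen. As drawn, from left to right, this step is a Diels-Alder reaction of an azine with an alkyne.

What must change? Two bonds form, C9-C6 and C11-C3. N1-N2 rises to a double bond, and so does N7-N4. C9-N1, C9-N7, N2-C11 and N4-C11 each drop to a single bond. C6-C3, the triple bond of the alkyne, is a double bond in the product.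

The saddle point and the minima on both sides were optimised at B3LYP-D3(BJ)/def2-SVP in the gas phase, and each other level named below is a single point on those geometries. A sceptic has to ask three things. How high is the barrier at the level of the geometries? What does each other level give for this same saddle point? What becomes of the reaction energy? Here the level is B3LYP-D3(BJ)/def2-SVP in the gas phase, energies are told in electronic energy and a barrier is measured from the separated molecules, save where something else is named.

The calculation gives a 7.4 kcal/mol barrier above the separated molecules, in electronic energy at B3LYP-D3(BJ)/def2-SVP in the gas phase. The next single point yields a 17.8 kcal/mol barrier above the separated molecules, in electronic energy at B3LYP/def2-SVP//B3LYP-D3(BJ)/def2-SVP in the gas phase. Another functional enters with a 9.5 kcal/mol barrier above the separated molecules, in electronic energy at M06-2X/6-31G(d)//B3LYP-D3(BJ)/def2-SVP in the gas phase. A second basis set for it brings a 13.4 kcal/mol barrier above the separated molecules, in electronic energy at M06-2X/def2-TZVP//B3LYP-D3(BJ)/def2-SVP in the gas phase. Two further levels remain to be heard. One of them returns a 5.0 kcal/mol barrier above the separated molecules, in electronic energy at PBE0-D3(BJ)/def2-SVP//B3LYP-D3(BJ)/def2-SVP in the gas phase. The last has an 11.7 kcal/mol barrier above the separated molecules, in electronic energy at ωB97X-D/def2-SVP//B3LYP-D3(BJ)/def2-SVP in the gas phase.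

Now the other end of the step: where does the product stand against the separated molecules? The geometries' own level has a reaction energy that comes to -42.9 kcal/mol between the separate, relaxed molecules of the two sides, in electronic energy at B3LYP-D3(BJ)/def2-SVP in the gas phase. Next comes a reaction energy that comes to -32.7 kcal/mol between the separate, relaxed molecules of the two sides, in electronic energy at B3LYP/def2-SVP//B3LYP-D3(BJ)/def2-SVP in the gas phase. The following single point carries a reaction energy that comes to -45.5 kcal/mol between the separate, relaxed molecules of the two sides, in electronic energy at M06-2X/6-31G(d)//B3LYP-D3(BJ)/def2-SVP in the gas phase. Its partner with the second basis set carries a reaction energy that comes to -39.4 kcal/mol between the separate, relaxed molecules of the two sides, in electronic energy at M06-2X/def2-TZVP//B3LYP-D3(BJ)/def2-SVP in the gas phase. The remaining two levels have a reaction energy that comes to -52.0 kcal/mol between the separate, relaxed molecules of the two sides, in electronic energy at PBE0-D3(BJ)/def2-SVP//B3LYP-D3(BJ)/def2-SVP in the gas phase, and then a reaction energy that comes to -45.4 kcal/mol between the separate, relaxed molecules of the two sides, in electronic energy at ωB97X-D/def2-SVP//B3LYP-D3(BJ)/def2-SVP in the gas phase.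

How far, then, does each barrier stand from the one at the level of the geometries? Taking the levels in the same order, set against B3LYP-D3(BJ)/def2-SVP, B3LYP/def2-SVP//B3LYP-D3(BJ)/def2-SVP raises the barrier, counted from the separated molecules, by 10.4 kcal/mol; both barriers are in electronic energy in the gas phase. For the next one, set against B3LYP-D3(BJ)/def2-SVP, M06-2X/6-31G(d)//B3LYP-D3(BJ)/def2-SVP raises the barrier, counted from the separated molecules, by 2.1 kcal/mol; both barriers are in electronic energy in the gas phase. With the second basis set, set against B3LYP-D3(BJ)/def2-SVP, M06-2X/def2-TZVP//B3LYP-D3(BJ)/def2-SVP raises the barrier, counted from the separated molecules, by 6.0 kcal/mol; both barriers are in electronic energy in the gas phase. Two remain to be checked. Here set against B3LYP-D3(BJ)/def2-SVP, PBE0-D3(BJ)/def2-SVP//B3LYP-D3(BJ)/def2-SVP lowers the barrier, counted from the separated molecules, by 2.4 kcal/mol; both barriers are in electronic energy in the gas phase. Lastly, set against B3LYP-D3(BJ)/def2-SVP, ωB97X-D/def2-SVP//B3LYP-D3(BJ)/def2-SVP raises the barrier, counted from the separated molecules, by 4.3 kcal/mol; both barriers are in electronic energy in the gas phase.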